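Which bonds have to be made and which broken, by atom label, in `COC(=O)[C:3]1=[C:2](c2cccc(C#N)c2)[N:9](C)[C:4](=[O:6])[C:5]1=[O:10]>>COC(=O)[C:3](/[C:2](c1cccc(C#N)c1)=[N:9]/C)=[C:5]=[O:10].[C-:4]#[O+:6]`?

The step drawn here, read from left to right, is a loss of carbon monoxide from a pyrrole-2,3-dione to an imidoylketene.

N9-C4 and C4-C5 break. No pair of atoms that is unbonded on the left is joined by a new bond on the right, and the remaining changes lie between atoms that are already neighbours.

What is the molecule on the left? The reactant `COC(=O)[C:3]1=[C:2](c2cccc(C#N)c2)[N:9](C)[C:4](=[O:6])[C:5]1=[O:10]` is a five-membered ring of one nitrogen atom and four carbon atoms. Its atoms run N9, C4, C5, C3, C2 and back to N9. C4 and C5 are neighbouring carbonyl carbons, with O6 on C4 and O10 on C5. C3 and C2 share the ring's carbon-carbon double bond. C3 carries the methyl ester group, and C2 carries a phenyl ring with a cyano group in the meta position. N9 carries a methyl group.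

What stands on the right? There are two molecules. One is `[C-:4]#[O+:6]`, made of C4 and O6 alone, and C4-O6 rises to a triple bond. The other is `C/N=C(/C(=C=O)C(=O)OC)c1cccc(C#N)c1`, an open chain in which the ring is gone.

How are the atoms of that chain bonded? N9 now has two neighbours, C2 and its methyl carbon, and N9-C2 rises to a double bond. C3-C2 drops to a single bond. C5-C3 rises to a double bond. C5 has two neighbours, C3 and O10, with a double bond to each, and this is the ketene carbon.

Both levels are run on one set of geometries, from B3LYP-D3(BJ)/def2-SVP; reaction energies are differences between the separate, relaxed molecules of the two sides; electronic energies in the gas phase are used throughout.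

At B3LYP/def2-SVP this step's reaction energy is 34.8 kcal/mol; at B3LYP-D3(BJ)/def2-SVP it is 38.9 kcal/mol; the shift is +4.1 kcal/mol.

Among the 226 steps counted for this class, the median shift is +3.9 kcal/mol, with eight of ten between +3.4 kcal/mol and +4.2 kcal/mol; among those counted, this step lies inside that span.

For a further step of this class, add 3.9 kcal/mol to its reaction energy at B3LYP/def2-SVP to estimate the one at B3LYP-D3(BJ)/def2-SVP, give or take 0.5 kcal/mol, that span's farthest reach from its median; what the margin covers is the shift's spread among the counted steps, not the error of either level.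

On this step: 34.8 kcal/mol plus 3.9 kcal/mol gives 38.7 kcal/mol; at B3LYP-D3(BJ)/def2-SVP the calculation gives 38.9 kcal/mol; 0.2 kcal/mol apart, inside the margin. On the same geometries the more reliable ωB97M-V/def2-TZVP gives this step a reaction energy of +27.9 kcal/mol.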